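What can be read off the drawing alone? The bromo member runs as `Br[C:2]([CH:6]=[CH2:9])=[CH2:8].FC[CH:4]=[O:1]>>FC[C@@H:4]1[CH2:9][CH:6]=[C:2](Br)[CH2:8][O:1]1`. The diene is `[CH2:9]=[CH:6][C:2](=[CH2:8])Br` and the aldehyde is `[O:1]=[CH:4]CF`, with a fluoromethyl group on its carbon C4. Two bonds must form: C9-C4 and C8-O1. As drawn, C6-C2 rises to a double bond, while C9-C6, C2-C8 and C4-O1 each drop to a single bond. Bromine sits on C2, and C2 takes part in neither of the two forming bonds. Its neighbour C8 does: that carbon receives the oxygen O1. In the second member the trimethylsilyl group stands on C2 in place of bromine, in the diene `C=CC(=C)[Si](C)(C)C`. Both members are taken through an exo transition state in which the reacting atoms form a ring of six atoms.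

Can one group, one atom away from a forming bond, matter to the barrier? The forecaster reasoned that an oxygen partner was electron-poor and that donation from the diene would govern the step. It expected bromine to draw electron density from the diene and to leave C8 less able to push into the carbon-oxygen double bond. The forecaster thought the trimethylsilyl group would act as a mild donor and would stabilise positive character developing on C8. The forecaster concluded that the trimethylsilyl member would have the lower barrier. It also guessed a size for the gap between the two barriers.

Unless something else is named, an energy here is an electronic energy at ωB97M-V/def2-TZVP on geometries from B3LYP-D3(BJ)/def2-SVP in the gas phase and a barrier is counted from the separated molecules. The blind forecast that the trimethylsilyl member would have the lower barrier holds: the barrier in electronic energy above the separated molecules at ωB97M-V/def2-TZVP//B3LYP-D3(BJ)/def2-SVP in the gas phase for the trimethylsilyl member, 22.1 kcal/mol, is lower than that for the bromo member, 25.3 kcal/mol. How wide is the gap? The barrier in electronic energy above the separated molecules at ωB97M-V/def2-TZVP//B3LYP-D3(BJ)/def2-SVP in the gas phase of the trimethylsilyl member lies 3.2 kcal/mol below that of the bromo member. The blind forecast of 3.0 kcal/mol for the gap by which the trimethylsilyl member would lie below the other, both barriers taken in electronic energy above the separated molecules at ωB97M-V/def2-TZVP//B3LYP-D3(BJ)/def2-SVP in the gas phase, came out 0.2 kcal/mol too small, which counts as a hit.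

A gap in energy still leaves the structures at the saddle point to be examined. The group stands beside C8, so the bond to ask about is C8-O1, then C9-C4 at the far end of the diene, and then how evenly the two change. What measure is used for this? Bond orders are Wiberg bond orders in the IAO basis, at B3LYP-D3(BJ)/def2-SVP. Across the two members, the two members are about the same in the mean share of their change in bond order that the two forming bonds have made, the share of its change in bond order that C9-C4 has made, the share of its change in bond order that C8-O1 has made and the synchronicity, all at the transition state.

Where does each step end? The reaction energy in electronic energy between the separate, relaxed molecules of the two sides at ωB97M-V/def2-TZVP//B3LYP-D3(BJ)/def2-SVP in the gas phase for the trimethylsilyl member, -32.2 kcal/mol, is lower than that for the bromo member, -30.8 kcal/mol.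

One check remains for a sceptic: what do the two barriers look like with the method used for the geometries? The barrier in electronic energy above the separated molecules at B3LYP-D3(BJ)/def2-SVP in the gas phase for the trimethylsilyl member, 15.8 kcal/mol, is lower than that for the bromo member, 19.2 kcal/mol.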